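`C=CC[N:2]=[N+:7]=[N-:6].COCC[C:5]#[CH:9]>>C=CC[n:2]1[n:7][n:6][cH:9][c:5]1CCOC`

`CC[N:2]=[N+:7]=[N-:6].COCC[C:5]#[CH:9]>>CC[n:2]1[n:7][n:6][cH:9][c:5]1CCOC`

The two reactions drawn here belong to one class: read from left to right, each is a 1,3-dipolar cycloaddition of an azide to an alkyne.

The single change between the two structures is the group on N2: an allyl group in the allyl member, an ethyl group in the ethyl member. N2 is an atom that gains a bond, so the changed group sits directly on a reacting atom. In both members the group is attached through a methylene carbon; in the allyl member that carbon bears a vinyl unit, whose carbon-carbon double bond lies outside the reacting atoms. The rest is common to both reactions. The azide is a chain of three nitrogen atoms, N2, N7 and N6, with a formal positive charge on N7 and a formal negative charge on N6. The alkyne partner is terminal: C9 carries a hydrogen, and C5 carries a two-carbon chain that ends in a methoxy group. Two new bonds form, N2-C5 and N6-C9, and no bond breaks as drawn. These two bonds close a five-membered triazole ring running N2, N7, N6, C9, C5. In each product the methoxy-bearing chain stands on C5, next to the substituted ring atom N2, and the hydrogen stays on C9.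

The geometries come from B3LYP-D3(BJ)/def2-SVP for both levels; for either member a barrier is the height above the separated molecules; every barrier below is an electronic energy in the gas phase; two barriers that lie 1.0 kcal/mol or less apart count as too close to call. At B3LYP-D3(BJ)/def2-SVP the calculation gives 13.2 kcal/mol for the allyl member and 14.4 kcal/mol for the ethyl member, a gap of 1.2 kcal/mol with the allyl member as the lower. For the allyl member the barrier at ωB97M-V/def2-TZVP is 19.8 kcal/mol, for the ethyl member it is 20.7 kcal/mol; the gap, 0.9 kcal/mol, is too close to call. The allyl member's barrier moves by +6.6 kcal/mol from B3LYP-D3(BJ)/def2-SVP to ωB97M-V/def2-TZVP, the ethyl member's by +6.3 kcal/mol; the gap between the two, counted as the ethyl member's barrier less the allyl member's, changes from +1.2 kcal/mol to +0.9 kcal/mol, by 0.3 kcal/mol. Across 420 counted pairs of 327 reactions in this class, a gap moves by 0.4 kcal/mol in the median where a barrier moves by 6.0 kcal/mol (sizes alone), and by 0.7 kcal/mol or less in eight pairs of ten; among the 226 pairs with a called gap at B3LYP-D3(BJ)/def2-SVP the order is the same at ωB97M-V/def2-TZVP for 192, the other way round for 1 and too close to call for 33; this pair is one of those counted. When a further pair of the class is taken up, the gap at B3LYP-D3(BJ)/def2-SVP stands for the gap at ωB97M-V/def2-TZVP, give or take 0.7 kcal/mol in eight cases of ten; the barriers themselves move at least twice as far: 6.0 kcal/mol in the median against 0.4 kcal/mol; these numbers are on the change of level alone, not on how true either level is. This pair's gap moves by 0.3 kcal/mol, within the 0.7 kcal/mol that eight of ten keep; the order of the two is called at B3LYP-D3(BJ)/def2-SVP and too close to call at ωB97M-V/def2-TZVP.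

How often such an estimate holds was counted on some computed cases of the class; for further cases it may hold less often.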